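Bonds to make and break, labels as drawn: `O=C(C(F)(F)F)[C@H:6]1[CH:7]=[CH:5][CH2:3][CH:2]=[CH:10]1>>O=C(C(F)(F)F)[c:6]1[cH:7][cH:5][cH:3][cH:2][cH:10]1.[H][H]`. As drawn, from left to right, this step is a loss of dihydrogen from a cyclohexa-1,4-diene to an arene.

To make: H6-H3, the only bond that forms. To break: H6-C6 and C3-H3. Both hydrogens of the new molecule start on ring carbons, H6 on C6 and H3 on C3. Check the connectivity: the ring has six carbons, and going round it from C6 runs C7, C5, C3, C2, C10 and back to C6. C6 and C3 are para to each other, with C7 and C5 on one path between them and C10 and C2 on the other.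

What each of them carries in `O=C([CH:6]1[CH:7]=[CH:5][CH2:3][CH:2]=[CH:10]1)C(F)(F)F`: C6 has four single bonds, to H6, C7, C10 and the carbonyl carbon of the trifluoroacetyl group. C3 is a methylene carbon, bonded to C5 and C2 and holding H3 and a second hydrogen, and that second hydrogen stays on C3. The two ring double bonds are C7-C5 and C2-C10, and C7, C5, C2 and C10 each hold one hydrogen. The carbonyl group and the trifluoromethyl group stand outside the list of changing bonds.

Around the ring, every bond changes order: C6-C7, C6-C10, C5-C3 and C3-C2 gain double-bond character; C7-C5 and C2-C10 drop in bond order. New in `O=C([c:6]1[cH:7][cH:5][cH:3][cH:2][cH:10]1)C(F)(F)F` is the benzene ring, where C6 bears the trifluoroacetyl group alone and C3 bears its one remaining hydrogen. H6 and H3 leave as `[H][H]`.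

In this class one molecule passes through the saddle point; level, geometries and harmonic frequencies: B3LYP-D3(BJ)/def2-SVP, gas phase; both barriers count from the reactant at its lowest located minimum. Added here is the change in zero-point energy, the energy that a molecule's vibrations keep even at absolute zero. In electronic energy 43.8 kcal/mol, with zero-point energy 38.8 kcal/mol: this reaction's correction comes to -5.0 kcal/mol. Four in five of 74 counted reactions of the class show a correction from -5.0 kcal/mol to -4.4 kcal/mol, median -4.6 kcal/mol. Taking 4.6 kcal/mol off the electronic barrier of each of these reactions gave the one with zero-point energy to within 0.4 kcal/mol in at least four cases in five: the margin to keep. 43.8 kcal/mol less 4.6 kcal/mol leaves 39.2 kcal/mol; computed: 38.8 kcal/mol; the gap, 0.4 kcal/mol, lies inside the margin.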